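The bonds at stake stand in `C/[N:5]=[N+:1](\C)[N-:9]C(=O)C(F)(F)F.Cl[C:2]#[CH:8]>>C[N:5]1[N:1](C)[N:9](C(=O)C(F)(F)F)[C:2](Cl)=[CH:8]1`: N5-C8 and N9-C2 form, and none is drawn as breaking. N5-N1 drops to a single bond. C8-C2, drawn triple in the alkyne, is drawn double in the product. The positive charge on N1 and the negative charge on N9 are gone from the drawing of the product, whose ring holds five atoms: N5, N1, N9, C2 and C8.

As drawn, from left to right, this step is a 1,3-dipolar cycloaddition of an azimine to an alkyne.

What has to be known before anyone quotes a barrier for this step? Which kind of energy is meant? From which starting point is it counted? How far does each choice move the number?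

The terms come before any figure: what follows is electronic energy at ωB97M-V/def2-TZVP on geometries from B3LYP-D3(BJ)/def2-SVP in the gas phase wherever nothing else is named, with each barrier counted from the separated molecules. The saddle point of this step presents a barrier in electronic energy above the separated molecules at ωB97M-V/def2-TZVP//B3LYP-D3(BJ)/def2-SVP in the gas phase that comes to 13.9 kcal/mol.

Is a bare electronic energy enough? Zero-point vibration is the next thing to check, and the calculation brings a barrier in electronic energy with zero-point energy above the separated molecules at ωB97M-V/def2-TZVP//B3LYP-D3(BJ)/def2-SVP in the gas phase that comes to 14.6 kcal/mol. For enthalpy, the figure is a barrier in enthalpy above the separated molecules at ωB97M-V/def2-TZVP//B3LYP-D3(BJ)/def2-SVP in the gas phase that comes to 14.0 kcal/mol.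

The free energy of activation is the Gibbs energy of the saddle point minus that of the starting species, which combines the enthalpy of activation with temperature times the entropy of activation. With every vibration treated as harmonic, the calculation reaches a barrier in free energy (harmonic, 1 atm) above the separated molecules at ωB97M-V/def2-TZVP//B3LYP-D3(BJ)/def2-SVP in the gas phase that comes to 26.6 kcal/mol. Can the low modes be trusted in that count? Handling them after Grimme brings a barrier in free energy (low modes after Grimme, 1 atm) above the separated molecules at ωB97M-V/def2-TZVP//B3LYP-D3(BJ)/def2-SVP in the gas phase that comes to 26.6 kcal/mol. And the standard state? The harmonic count on the molar scale has a barrier in free energy (harmonic, 1 M) above the separated molecules at ωB97M-V/def2-TZVP//B3LYP-D3(BJ)/def2-SVP in the gas phase that comes to 24.7 kcal/mol. The count after Grimme on that scale has a barrier in free energy (low modes after Grimme, 1 M) above the separated molecules at ωB97M-V/def2-TZVP//B3LYP-D3(BJ)/def2-SVP in the gas phase that comes to 24.8 kcal/mol.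

One question remains open: where does the count start? Counted from the complex of the two partners the barrier in electronic energy at B3LYP-D3(BJ)/def2-SVP in the gas phase is 4.6 kcal/mol higher than counted from the separated molecules. Keep basis-set superposition in mind: with a double-zeta basis, partners that sit close use each other's basis functions, so the complex and the saddle point both come out a few kcal/mol too low relative to the separated molecules.

How high does the saddle point stand on that count? The saddle point stands at a barrier in electronic energy above the complex of the two partners at ωB97M-V/def2-TZVP//B3LYP-D3(BJ)/def2-SVP in the gas phase that comes to 16.9 kcal/mol. The free-energy count brings a barrier in free energy (low modes after Grimme, 1 atm) above the complex of the two partners at ωB97M-V/def2-TZVP//B3LYP-D3(BJ)/def2-SVP in the gas phase that comes to 18.9 kcal/mol.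

Where does the step lead? The path ends with a -54.9 kcal/mol reaction energy in electronic energy between the minima at the two ends of the path at B3LYP-D3(BJ)/def2-SVP in the gas phase. The step has a -54.0 kcal/mol reaction energy in electronic energy between the minima at the two ends of the path at ωB97M-V/def2-TZVP//B3LYP-D3(BJ)/def2-SVP in the gas phase.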